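At the reactant end of the path, before any bond has started to change, there are two separate molecules, and the reaction as drawn runs from them to one: `[CH2:1]=[S+:5][O-:2].COC(=O)[CH:8]=[CH2:9]>>COC(=O)[C@@H:8]1[O:2][S:5][CH2:1][CH2:9]1`. As drawn, from left to right, this step is a 1,3-dipolar cycloaddition of a sulfine (a thiocarbonyl oxide) to an alkene. The sulfine `[CH2:1]=[S+:5][O-:2]` is a chain of three heavy atoms with S5 in the middle. S5 carries the formal positive charge and has no substituent beyond C1 and O2. O2 is terminal, is bonded to S5 alone and carries the formal negative charge. C1 is a methylene end with two hydrogens, joined to S5 by a double bond. The alkene `COC(=O)[CH:8]=[CH2:9]` has its double bond between C8 and C9. C9 is a methylene end with two hydrogens. C8 has one hydrogen and bears the ester group, whose carbonyl carbon is bonded directly to it; the methoxy oxygen of that group lies beyond the carbonyl carbon, away from the reacting atoms.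

Two bonds form: C1-C9, between the two methylene ends, and O2-C8, between the terminal oxygen of the sulfine and the carbon with the ester group. No bond breaks. C1-S5 drops to a single bond. C9-C8 drops to a single bond. S5-O2 is drawn as a single bond on both sides of the arrow, with opposite formal charges on its atoms at the left and none at the right.

The product `COC(=O)[C@@H:8]1[O:2][S:5][CH2:1][CH2:9]1` is a saturated ring of five atoms, running O2, S5, C1, C9, C8 and back to O2. It is neutral as drawn. S5 now has two single bonds, one to O2 and one to C1. C1 and C9 are both ring methylene groups. C8 sits next to O2 in the ring and keeps its hydrogen and the ester group outside the ring, and it is drawn as a stereocentre with a defined configuration. The transition state of this step is exo, with the ester carbonyl group s-cis to the C8-C9 double bond, and at it the reacting atoms form a ring of five atoms. At B3LYP-D3(BJ)/def2-SVP in the gas phase: electronic energies, counted from the complex of the two partners; a bond's progress is the share made of its change in Wiberg bond order between the path's two ends. The barrier comes to 14.6 kcal/mol, the reaction energy to -34.0 kcal/mol. The saddle point in numbers: C1-C9 2.06 Å (bond order 0.47) and O2-C8 2.37 Å (bond order 0.25). The 299 steps of its class, computed alike, have a median of 37% for how far the two forming bonds have come at the saddle point, and eight of ten lie between 33% and 39%; here it is 36% on the mean: this step lies inside that span. Cut in two at their median reaction energy, -30.6 kcal/mol, these steps part so: the more downhill half has its saddle points at a median of 36%, the other half at 38%: in this class the bonds have come less far at the saddle points of the more downhill steps; this step is of the more downhill half. The 87 classes computed alike, cut in three by their median reaction energies: in the most downhill third (-107.9 kcal/mol to -31.5 kcal/mol) the classes' saddle points lie at a median of 27%, in the middle third at 39%, in the third at the uphill end (-9.5 kcal/mol to +39.7 kcal/mol) at 51%; this step's class, at -30.6 kcal/mol, is of the middle third; for related steps textbooks know this direction, the more downhill the earlier the saddle point, as the Hammond postulate. Oxidised sulfur needs a larger basis than def2-SVP. On the same geometries the more reliable ωB97M-V/def2-TZVP gives this step a barrier of 22.8 kcal/mol and a reaction energy of -28.3 kcal/mol. At ωB97M-V/def2-TZVP the median reaction energy for this step's class would be about -27 kcal/mol in place of -30.6 kcal/mol.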